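`c1coc([C:9]2=[CH:4][C@H:2]3O[C@@H:6]2[CH:7]=[CH:5]3)c1`

Start with the substituent: a furan ring is bonded to C9 through a carbon next to its oxygen, and C9 has a double bond to C4. C9 is also bonded to the bridgehead C6, and C4 to the other bridgehead, C2. One oxygen bridges C2 and C6. The remaining bridge is the C5-C7 double bond, with C5 on C2 and C7 on C6, and it carries hydrogens alone.

The reaction as drawn: `c1coc([C:9]2=[CH:4][C@H:2]3O[C@@H:6]2[CH:7]=[CH:5]3)c1>>[CH:5]#[CH:7].c1coc(-[c:9]2[cH:6]o[cH:2][cH:4]2)c1`.

Take the reactant's skeleton. C2, C4, C9, C6, C7 and C5 make a six-membered carbon ring, and the oxygen bridge divides it into two five-membered rings that share C2, C6 and the oxygen. The product side tells which of those rings survives. The bridge carrying only hydrogens leaves: C6-C7 and C2-C5 break, so two bonds break, and no new bond between separate atoms forms as drawn. C5 and C7 depart as acetylene, and C5-C7 gains triple-bond character.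

The five-membered ring of C2, the oxygen, C6, C9 and C4 stays and becomes a second furan. C6-C9 rises to a double bond, C4-C2 rises to a double bond, and C9-C4 drops to a single bond. The oxygen is bonded to C2 and C6 on both sides of the arrow. The original furan has no bond on the list of changes and stays on C9, so the product is two furans joined by a single bond. The two ends of that link differ as drawn: C9 is bonded to C6, and C6 to the new ring's oxygen, whereas the carbon at the other end is bonded directly to its own ring oxygen.

How high is the barrier to this fragmentation?

No structure was relaxed in a solvent: each number there rests on single points at the gas-phase geometries and is set against the gas phase; energies are electronic, at B3LYP-D3(BJ)/def2-SVP, the barrier counted from the minimum at the reactant end of the path; 0.5 kcal/mol or less counts as about the same.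

For the loss of the bridge, the calculation finds a barrier of 37.2 kcal/mol in the gas phase.

For acetonitrile, the conductor-like model raises the barrier by 0.1 kcal/mol; SMD raises it by 1.2 kcal/mol: the first counts as about the same as in the gas phase.

For toluene, the conductor-like model leaves the barrier unchanged to the tenth of a kcal/mol; SMD raises it by 1.6 kcal/mol: the first counts as about the same as in the gas phase.

Between the two solvents in the conductor-like model the barrier differs by 0.1 kcal/mol, which counts as about the same.

The charges are IAO charges.

The labelled atoms are the six ring carbons C2, C4, C5, C6, C7 and C9 as drawn: C6-C7 and C2-C5 break, C6-C9 and C4-C2 rise to double bonds, C9-C4 drops to a single bond, and C5-C7 gains triple-bond character.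

The labelled atoms bear about as much charge, whatever its sign, at the transition state as at the reactant end of the path.

In every 100 steps computed alike whose labelled atoms bear about as much charge, signs aside, at the transition state, acetonitrile in the conductor-like model lowers the barrier in 51, raises it in 16 and leaves it about the same in 33: this step belongs to the 33 with about the same barrier; in SMD acetonitrile raises this step's barrier.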